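I start with what is drawn, before any energy. `C1CC12[CH:4]=[CH:8][CH:2]=[CH:1]2.C/[N:6]=[CH:7]/c1ccoc1>>C[N:6]1[C@H:1]2C3(CC3)[C@H:4]([CH:8]=[CH:2]2)[C@H:7]1c1ccoc1` One partner is `C1CC12[CH:4]=[CH:8][CH:2]=[CH:1]2`, a five-membered carbon ring with a double bond between C4 and C8 and another between C2 and C1. C1 and C4 are the two ends of this diene. Each of them is bonded to the spiro carbon, and that carbon also belongs to a cyclopropane ring. The other partner is `C/[N:6]=[CH:7]/c1ccoc1`, an imine. N6 carries a methyl group. C7 carries a furan ring and one hydrogen.

Now I pair the ends. C7 meets C4, and N6 meets C1. Two bonds form: C4-C7 and C1-N6. C4-C8 drops to a single bond. C2-C1 drops to a single bond. C8-C2 rises to a double bond. C7-N6 drops to a single bond. The reacting atoms C4, C8, C2, C1, N6 and C7 make a ring of six atoms at the transition state. In the product, three bridges link C1 and C4: the spiro carbon, the C8-C2 unit and the N6-C7 unit.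

Both paths make these same bonds, and I name them by their shapes. The exo path ends in `CN1[C@H](c2ccoc2)[C@H]2C=C[C@@H]1C21CC1`. The endo path ends in `CN1[C@H](c2ccoc2)[C@@H]2C=C[C@H]1C21CC1`. The atoms are joined alike in the two products, and the drawings differ only at stereocentres.

The forecaster pictured the endo furan ring near the diene. The forecaster reasoned that this ring would gain a favourable orbital overlap there. The forecaster pictured the exo furan ring beside the spiro carbon and its cyclopropane methylenes. It thought that this contact would cost energy. The forecaster expected that the endo path would have the lower barrier, and it guessed the size of the gap.

The setting, unless another is named: electronic energy, ωB97M-V/def2-TZVP//B3LYP-D3(BJ)/def2-SVP, the gas phase, with a barrier measured from the separated molecules. Now the two barriers: the blind forecast that the endo path would have the lower barrier does not hold: the barrier in electronic energy above the separated molecules at ωB97M-V/def2-TZVP//B3LYP-D3(BJ)/def2-SVP in the gas phase on the endo path, 31.6 kcal/mol, is higher than that on the exo path, 26.6 kcal/mol. The blind forecast of 2.0 kcal/mol for the gap by which the endo path would lie below the other, both barriers taken in electronic energy above the separated molecules at ωB97M-V/def2-TZVP//B3LYP-D3(BJ)/def2-SVP in the gas phase, came out 7.0 kcal/mol too large.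

I commit to the computed pair and state the verdict on it: the exo path is favoured over the endo path, of the paths computed, and the barrier in electronic energy above the separated molecules at ωB97M-V/def2-TZVP//B3LYP-D3(BJ)/def2-SVP in the gas phase of the exo path lies 5.0 kcal/mol below that of the endo path. I check a second pair of barriers next: the barrier in electronic energy above the separated molecules at B3LYP-D3(BJ)/def2-SVP in the gas phase on the endo path, 25.4 kcal/mol, is higher than that on the exo path, 22.2 kcal/mol. Then I go to the two products: the reaction energy in electronic energy between the separate, relaxed molecules of the two sides at ωB97M-V/def2-TZVP//B3LYP-D3(BJ)/def2-SVP in the gas phase on the endo path, -10.5 kcal/mol, is higher than that on the exo path, -12.6 kcal/mol.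

Next I leave the energies and look at the bonds themselves. I want to see what the two saddle points share and where they part. Bond orders are Wiberg bond orders in the IAO basis, at B3LYP-D3(BJ)/def2-SVP. The transition state is central in both paths. I look at the two forming bonds as a pair: the mean share of their change in bond order that the two forming bonds have made at the endo transition state, 46%, and that at the exo transition state, 46%, are about the same.

Now I take them one at a time, starting with the exo path. C4-C7 stands at 42% of its change in bond order at the exo transition state, and C1-N6 stands at 49% of its change in bond order. I move to the endo path. C4-C7 stands at 29% of its change in bond order at the endo transition state, and C1-N6 stands at 63% of its change in bond order. C1-N6 is further along than C4-C7 at the endo transition state. One number remains for each path, its synchronicity: the synchronicity at the endo transition state, 0.64, is smaller than that at the exo transition state, 0.93.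

One last question stays open for me. Does the share of change made by C1-N6 go along with the barrier here?

In this pair the lower barrier in electronic energy above the separated molecules at ωB97M-V/def2-TZVP//B3LYP-D3(BJ)/def2-SVP in the gas phase goes with the smaller share of its change in bond order that C1-N6 has made at the transition state.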